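`C[C:4]#[N+:7][O-:9].COB(OC)[C:2]#[CH:6]>>COB(OC)[c:2]1[o:9][n:7][c:4](C)[cH:6]1`

`C=C[C:4]#[N+:7][O-:9].COB(OC)[C:2]#[CH:6]>>C=C[c:4]1[n:7][o:9][c:2](B(OC)OC)[cH:6]1`

One class holds both reactions shown: taken from left to right as drawn, either one is a 1,3-dipolar cycloaddition of a nitrile oxide to an alkyne.

The single change between the two reactions is the group on C4: the methyl member carries a methyl group there, the vinyl member a vinyl group. The left-hand side of each reaction holds two molecules. One is the nitrile oxide, a chain of C4, N7 and O9 with a triple bond between C4 and N7, a positive formal charge on N7 and a negative formal charge on O9. The other is the alkyne, the same molecule in both members, with a triple bond between C2, which bears the boron atom and its two methoxy groups, and the terminal C6, which bears a hydrogen. The right-hand side of each reaction holds one molecule with a five-membered ring, running C2, O9, N7, C4, C6 and back to C2. It has two new bonds, C4-C6 and O9-C2. The triple bonds C4-N7 and C6-C2 are gone, and each of these atom pairs stands as a bonded pair in the ring. The formal charges on N7 and O9 are gone too. On both sides the changed group sits directly on C4, an atom whose bonds change: on the left-hand side at the carbon end of the chain, on the right-hand side on the ring atom between N7 and C6.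

The four reaction energies are computed at B3LYP-D3(BJ)/def2-SVP for the gas phase; a reaction energy is, for both members, the difference between the separate, relaxed molecules of the two sides, left-hand side subtracted from right-hand side; the same structures, optimised at B3LYP-D3(BJ)/def2-SVP, are used for both kinds of energy, and the harmonic frequencies come from that level; lower means more negative or less positive, and a lower member is named only where the two differ by more than 1.0 kcal/mol; free energy is meant at 298.15 K, with each molecule as an ideal gas at 1 atm; two molecules end as one in both reactions: translation and rotation are given up for vibration, a loss of entropy that the free energy counts and the electronic energy does not.

In electronic energy the reaction energy of the methyl member is -78.1 kcal/mol and that of the vinyl member -78.1 kcal/mol: to the tenth the two values agree, too close to call.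

The methyl member has a reaction energy of -60.7 kcal/mol in free energy, the vinyl member one of -59.4 kcal/mol: a difference of 1.3 kcal/mol, and the methyl member lies lower.

Subtracting the methyl member's reaction energy from the vinyl member's gives the energy of a formal exchange: the vinyl member's reaction forwards, the methyl member's backwards.

The step from electronic energy to free energy changes the reaction energy of the methyl member by +17.4 kcal/mol and that of the vinyl member by +18.7 kcal/mol; the difference reads 0.0 kcal/mol in electronic energy and +1.3 kcal/mol in free energy and so changes by 1.3 kcal/mol.

Within the class (245 counted pairs from 172 reactions), the median sizes are 17.8 kcal/mol for the shift of a reaction energy and 0.7 kcal/mol for the change of a difference; in eight pairs out of ten the change stays at 1.3 kcal/mol or less; for the 156 pairs that can be ranked in electronic energy, the ranking in free energy is the same in 143, reversed in none and too close to call in 13; this pair is one of the pairs counted for the class.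

If a further pair from the class is to be judged, no correction is applied: the difference in electronic energy is taken over in free energy, and eight times out of ten that misses by 1.3 kcal/mol or less; the ranking is kept in 143 of 156 ranked pairs; for a single reaction energy the median shift is 17.8 kcal/mol: at least twice a difference's 0.7 kcal/mol; what is measured is the change of the kind of energy, not the error of the harmonic treatment.

Carried over unchanged, this pair's difference would be off by 1.3 kcal/mol, within the 1.3 kcal/mol allowed; the call is too close in electronic energy; in free energy the lower reaction energy belongs to the methyl member.

How often such an estimate holds was counted on some computed cases of the class; for further cases it may hold less often.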